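Before any number is trusted, it pays to see what the drawing alone commits us to. The reactant is `C[C@:8]12NC[N@@+:9]1(O)[CH-:5]2`. Three atoms make its small ring: C8, N9 and C5. C8 carries a methyl group and a ring nitrogen that bears hydrogen. N9 is drawn with a positive charge; it carries a hydroxyl group and a methylene group, and that methylene links back to the nitrogen on C8. C5 is drawn as a carbanion with one hydrogen, bonded to both C8 and N9. The second ring, made of C8, N9, the methylene carbon and the amine nitrogen, has four atoms and shares the N9-C8 edge with the small ring.

The product is `C[C:8]1=[CH:5][N:9](O)CN1`, a single ring of five atoms with no formal charges drawn. Comparing the two drawings, N9-C8 breaks. C8-C5 rises to a double bond. C5 stays attached to N9, so the shared edge of the two small rings is what opens, and the reacting atoms are the ring of three.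

What remains open? How long is the breaking bond at a given place on the way, and what does that place cost? Where along the way does the top of the energy profile stand? How high is it? And what is left of the bond near the product end?

Two conventions have to be fixed before any answer counts. For the energies, energies are given in electronic energy at B3LYP-D3(BJ)/def2-SVP in the gas phase, unless something else is named, and a barrier is counted from the minimum at the reactant end of the path. For the bonding, charges are IAO charges and bond orders are Wiberg bond orders in the IAO basis.

Now start near the reactant end and look at the shared edge of the two rings. The calculation gives that 23% into the stretch of the path in which the bonds change, the electronic energy at B3LYP-D3(BJ)/def2-SVP in the gas phase stands at 8.1 kcal/mol above the minimum at the reactant end of the path; N9-C8 is 1.71 Å long (bond order 0.67).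

The next thing a sceptic wants is the location of the summit. According to the calculation, the transition state comes at 40% of the stretch of the path in which the bonds change. Is that position a matter of taste? By the calculation's own criterion, judged by how far the bond changes have come, the transition state is early.

How high is the summit, then? The calculation gives a barrier of 9.9 kcal/mol in electronic energy above the minimum at the reactant end of the path at B3LYP-D3(BJ)/def2-SVP in the gas phase. One model chemistry is one opinion, and on the same geometries a second one gives a barrier of 13.4 kcal/mol in electronic energy above the minimum at the reactant end of the path at ωB97M-V/def2-TZVP//B3LYP-D3(BJ)/def2-SVP in the gas phase.

Is there any pause on the way, with a second episode of bond change? The calculation finds that along the path the bonds change in one stage.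

What is left to check is the product end, again at the edge that opens. The calculation gives that 95% into the stretch of the path in which the bonds change, the electronic energy at B3LYP-D3(BJ)/def2-SVP in the gas phase stands at -12.3 kcal/mol above the minimum at the reactant end of the path; N9-C8 is 2.11 Å long (bond order 0.10).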